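From `CC(=O)N(C)[C:1](=[CH2:7])[CH2:4][N:5]=[N+:3]=[N-:9]>>CC(=O)N(C)[C:1]([CH2:7][N:9]=[N+:3]=[N-:5])=[CH2:4]`, the bond to make is N9-C7 and the bond to break is N5-C4. The step drawn here, read from left to right, is a [3,3]-sigmatropic shift of an allylic azide (Winstein rearrangement). The molecules on the two sides of this step are the same, though atoms have changed places: the step is degenerate. Start with the reactant. C1 is an alkene carbon: it is double-bonded to the methylene end C7, singly bonded to the methylene carbon C4, and its third bond goes to an amide nitrogen. That nitrogen also carries a methyl group and an acetyl group. C4 carries the azide through N5. The azide is a chain of three nitrogens: N5 is joined to the middle nitrogen N3, which has the formal positive charge, and N9 is the terminal nitrogen with the formal negative charge. The reacting atoms make one chain as drawn: C7, C1, C4, N5, N3, N9, and the new bond joins its two ends. On the product side N5 is the terminal nitrogen of the azide and bears the formal negative charge. C4-C1 rises to a double bond and C1-C7 drops to a single bond. C4 is now the methylene end of the alkene. Each barrier stands above the reactant at its lowest located minimum; every barrier here is an electronic energy at B3LYP-D3(BJ)/def2-SVP; every structure stays as optimised in the gas phase; a solvent model changes the energy alone. For this step a barrier of 27.3 kcal/mol in the gas phase stands beside one of 25.3 kcal/mol in a conductor-like polarizable continuum model of acetonitrile: the change of medium shifts the barrier by -2.0 kcal/mol. In the class as counted, 140 steps, the barrier shifts by a median of -1.7 kcal/mol, in eight of ten steps by -2.6 kcal/mol to -0.7 kcal/mol; this step is one of the counted; it lies within that span. For a further step that belongs to this class, the barrier in the conductor-like model of acetonitrile is estimated as the one in the gas phase less 1.7 kcal/mol; the margin that goes with the estimate is 1.0 kcal/mol (so far does the span reach from its median); no error of a continuum model is in that margin, only the spread of the shift; with 1.0 kcal/mol of margin on 1.7 kcal/mol, eight cases of ten share the sign of the shift, while its size runs from -2.6 kcal/mol to -0.7 kcal/mol. On the present step 27.3 kcal/mol less 1.7 kcal/mol comes out at 25.6 kcal/mol; in the conductor-like model of acetonitrile the calculation finds 25.3 kcal/mol, a distance of 0.3 kcal/mol, inside the margin; with nothing taken off the gap would be 2.0 kcal/mol.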